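Which bonds change when this cyano diene meets this thiocarbonyl compound, and what should I allow for on the barrier of a step like this one?

Begin with the groups on the reacting atoms of the drawn reaction, `N#C/[CH:7]=[CH:3]/[CH:5]=[CH2:6].c1coc([C:8](c2ccco2)=[S:4])c1>>N#C[C@H:7]1[CH:3]=[CH:5][CH2:6][S:4][C:8]1(c1ccco1)c1ccco1`. The step drawn here, read from left to right, is a hetero-Diels-Alder reaction of a diene with a thiocarbonyl compound. The diene is a chain of four carbons in the order C7, C3, C5, C6, with double bonds at C7-C3 and C5-C6 and a single bond at C3-C5. At one end, C7 carries a hydrogen and a cyano group; at the other, C6 is a methylene end with two hydrogens. In the partner, the carbon C8 is double-bonded to the sulfur S4 and carries two furan rings, each joined through the ring carbon next to its oxygen.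

Two bonds form. C7-C8 forms between the cyano-bearing end of the diene and the thiocarbonyl carbon, and C6-S4 forms between the methylene end and the sulfur. C8-S4 drops to a single bond, C7-C3 drops to a single bond, C5-C6 drops to a single bond, and C3-C5 rises to a double bond.

The product has a new six-membered ring with S4 as its one heteroatom. In it, C7 is a drawn stereocentre bearing the cyano group and a hydrogen, C8 bears both furan rings, C6 is a methylene group, and S4 bears C6 and C8.

Both barriers are electronic energies in the gas phase, counted from the separated molecules, on geometries from B3LYP-D3(BJ)/def2-SVP. +3.4 kcal/mol: by so much this step's barrier moves from B3LYP-D3(BJ)/def2-SVP, 3.4 kcal/mol, to B3LYP-D3(BJ)/def2-TZVP, 6.8 kcal/mol. Of its class 148 steps are computed alike: for them that move has a median of +3.6 kcal/mol, and eight of ten lie between +2.6 kcal/mol and +4.5 kcal/mol: this step lies inside that span. For a next step of this class computed alike, add the class's median to its barrier at B3LYP-D3(BJ)/def2-SVP and allow 1.0 kcal/mol either way for the barrier at B3LYP-D3(BJ)/def2-TZVP: it held in eight of ten or more of these steps. Left as it stands, this step's 3.4 kcal/mol at B3LYP-D3(BJ)/def2-SVP lies 3.4 kcal/mol from its barrier at B3LYP-D3(BJ)/def2-TZVP; the sum with the median, 7.0 kcal/mol, is 0.2 kcal/mol off, within the allowance. This step is one of the 148 steps counted.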